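Let's start with what the forecaster could see, and what it could not. It had the structures, the list of bonds that change, the level and the medium, and it had no number from the calculation. You get the same starting view, so here is the step: `C[C@@:3]12C[C@@H](C(N)=O)[C@@H:4]([CH:7]=[N:5]1)[N:1]=[N:2]2>>C[C:3]1=[N:5][CH:7]=[CH:4][C@H](C(N)=O)C1.[N:1]#[N:2]`

The step drawn here, read from left to right, is a retro-Diels-Alder loss of dinitrogen from the bicyclic adduct of an azine and an alkene.

What can you read off the drawing before any calculation? The reactant is a bicycle. C3 and C4 are its two bridgeheads, and three bridges of two atoms each join them. One bridge is the nitrogen pair N2 and N1, joined by a double bond. The second is N5 and C7, also joined by a double bond. The third is a carbon bridge that carries the amide group on the carbon next to C4. C3 also carries the methyl group.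

Now follow the arrows in your head. C3-N2 and N1-C4 break, and N1 and N2 leave as dinitrogen. In the ring that stays behind, C3-N5 rises to a double bond, C4-C7 rises to a double bond, and C7-N5 drops to a single bond. That leaves a six-membered ring with two double bonds in conjugation.

So how high should the barrier be? The forecaster reasoned that the growing conjugation in the new ring should lower the barrier below that of saturated bicyclic azo compounds.

Where on the path should the transition state lie? The forecaster argued that a strong triple bond and a new conjugated unit should supply a large driving force. The forecaster concluded that the transition state would be early.

And what about the two bonds that break? The forecaster judged that alkyl substitution and delocalization toward N5 and C7 should stabilise the character developing on C3. It thought C4 less able to bear that character. It expected C3-N2 to be the longer of the two at the transition state and N1-C4 to stay shorter.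

Now you can open the calculation, beginning with the convention for every energy that follows: unless something else is named, an energy here is an electronic energy at B3LYP-D3(BJ)/def2-TZVP on geometries from B3LYP-D3(BJ)/def2-SVP in the gas phase, and a barrier is counted from the reactant at its lowest located minimum.

What does the whole step come to? The calculation gives a reaction energy of -39.6 kcal/mol in electronic energy between the separate, relaxed molecules of the two sides at B3LYP-D3(BJ)/def2-TZVP//B3LYP-D3(BJ)/def2-SVP in the gas phase.

And how high is the pass on the way there? Keeping the structures of the saddle point and of the minima on both sides as B3LYP-D3(BJ)/def2-SVP gave them, the barrier in electronic energy above the reactant at its lowest located minimum in the gas phase is 7.0 kcal/mol at B3LYP-D3(BJ)/def2-SVP, 6.4 kcal/mol at B3LYP/6-31G(d), 10.0 kcal/mol at M06-2X/6-311+G(d,p), 11.8 kcal/mol at ωB97X-D/def2-SVP and 5.9 kcal/mol at B3LYP-D3(BJ)/def2-TZVP. The blind forecast of 30.0 kcal/mol for the barrier in electronic energy above the reactant at its lowest located minimum at B3LYP-D3(BJ)/def2-TZVP//B3LYP-D3(BJ)/def2-SVP in the gas phase came out 24.1 kcal/mol too high.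

Take the breaking bonds next, one at a time. You start from C3-N2 measuring 1.52 Å at the reactant end of the path and arrive at C3-N2 measuring 1.80 Å at the transition state. The forecast of 2.15 Å for C3-N2 came out 0.35 Å too long.

Its partner on the other bridgehead runs from N1-C4 measuring 1.51 Å at the reactant end of the path to N1-C4 measuring 1.83 Å at the transition state. The forecast of 1.95 Å for N1-C4 came out 0.12 Å too long, which counts as a hit.

Lengths are one measure, and bond orders give you another. By bond order is meant the Wiberg bond order in the IAO basis, by charge the IAO charge, at B3LYP-D3(BJ)/def2-SVP.

What do the two breaking bonds look like on that measure? The bond order of C3-N2 at the transition state, 0.58, and that of N1-C4, 0.58, are about the same.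

Around the ring you find a C3-N5 bond order of 1.23 at the transition state and a C4-C7 bond order of 1.23. Next to these comes a C7-N5 bond order of 1.60, and the departing nitrogen pair has an N2-N1 bond order of 2.32.

Now for the timing. Along the path the bonds change in one stage, and along the path N1-C4 and C3-N2 change together.

How far has each breaking bond come? C3-N2 has made 37% of its change in bond order at the transition state, and N1-C4 has made 38% of its change in bond order. At the transition state, N1-C4 and C3-N2 are about equally far along. On average the two breaking bonds stand at 38% of their change in bond order at the transition state.

As for where the saddle point lies on the path, the blind forecast that the transition state would be early holds: the transition state is early.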